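Look at `CN1CC=C(Br)C1` with me and start from what the drawing tells you. You have a five-membered ring, and the ring nitrogen carries a methyl group. Now take the labelled form, `CN1[CH2:9][CH:4]=[C:2](Br)[CH2:3]1`. Which groups sit on the reacting atoms? C9 and C3 are the two methylene carbons on either side of that nitrogen; H9 sits on C9 and H3 on C3. C9 is joined to C4, C3 is joined to C2, and C4 and C2 share the ring double bond. C2 also carries the bromine, while C4 keeps a hydrogen of its own. You can see, then, that C3 and C9 have different neighbours: C3 stands next to the carbon with the bromine, C9 next to the carbon without it.

Across the arrow you find `Cn1[cH:9][cH:4][c:2](Br)[cH:3]1` and `[H][H]`. As drawn, from left to right, this step is a loss of dihydrogen from a five-membered ring (a 1,4-elimination across the ring). What must happen can be read straight from the drawings. H9-C9 and C3-H3 break, and H9-H3 forms. Inside the ring, C9-C4 and C2-C3 rise to double bonds, and C4-C2 drops to a single bond. The methyl group and the bromine stay where they are.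

That leaves you with three questions to carry along the path. How high is the barrier? Where does the transition state lie? And do the bonds change together or one after the other?

Two conventions come next. What follows is electronic energy at B3LYP-D3(BJ)/def2-SVP in the gas phase wherever nothing else is named, with each barrier counted from the minimum at the reactant end of the path. Charges are IAO charges and bond orders are Wiberg bond orders in the IAO basis.

So where is the top of the climb? The transition state comes at 36% of the stretch of the path in which the bonds change, and judged by how far the bond changes have come, the transition state is central. Stop there and look at the two hydrogens and the two ring carbons that hold them. At 36% of the stretch of the path in which the bonds change the electronic energy at B3LYP-D3(BJ)/def2-SVP in the gas phase is 46.7 kcal/mol above the minimum at the reactant end of the path, with H9-H3 at 1.11 Å (bond order 0.40), H9-C9 at 1.51 Å (0.47), C3-H3 at 1.49 Å (0.48). How high is that for the step as a whole? The calculation gives a barrier in electronic energy above the minimum at the reactant end of the path at B3LYP-D3(BJ)/def2-SVP in the gas phase that comes to 46.7 kcal/mol. Right beside it stands a barrier in electronic energy above the minimum at the reactant end of the path at ωB97M-V/def2-TZVP//B3LYP-D3(BJ)/def2-SVP in the gas phase that comes to 49.0 kcal/mol.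

Now go back to those different neighbours of C3 and C9. Do the two carbon-hydrogen bonds keep pace at the top? At the transition state, H9-C9 and C3-H3 are about equally far along. And over the whole path, what do you see when you follow the bonds one by one? Along the path H9-C9 and C3-H3 change together, and along the path H9-C9 and H9-H3 change together. Along the path the bonds change in one stage. You can also ask where each bond passes its midpoint. H9-C9 reaches half of its change at 37% of the stretch of the path in which the bonds change, and C3-H3 reaches half of its change at 37% of that stretch. For the new bond between the two hydrogens, H9-H3 reaches half of its change at 41% of that stretch.

Now move on past the transition state and keep your eye on the same three bonds. At 77% of the stretch of the path in which the bonds change the electronic energy at B3LYP-D3(BJ)/def2-SVP in the gas phase is 26.2 kcal/mol above the minimum at the reactant end of the path, with H9-H3 at 0.78 Å (bond order 0.87), H9-C9 at 1.94 Å (0.09), C3-H3 at 1.93 Å (0.09).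

At 77% of that stretch the path is not yet at its end: the energy there lies 22.0 kcal/mol above the minimum at the product end of the path. The step as a whole comes to a reaction energy of 4.2 kcal/mol in electronic energy between the minima at the two ends of the path at B3LYP-D3(BJ)/def2-SVP in the gas phase.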